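Look at what sits on the atoms that react: `O=[N+]([O-])c1ccc([C:1]2=[CH:7][CH2:3][S:8](=O)(=O)[CH2:2][CH:10]=[CH:6]2)cc1>>O=[N+]([O-])c1ccc(/[C:1]([CH:7]=[CH2:3])=[CH:6]/[CH:10]=[CH2:2])cc1.O=[S:8]=O`. As drawn, from left to right, this step is a cheletropic loss of sulfur dioxide from a 2,7-dihydrothiepine 1,1-dioxide to a hexa-1,3,5-triene whose middle double bond is cis along the chain.

What do you see at sulfur? S8 carries two oxo oxygens and has two carbon neighbours, C3 and C2. And what sits on those two carbons? Each is a methylene carbon with two hydrogens and one further carbon partner: C3 is joined to C7, and C2 to C10. Count the ring of the reactant: C1, C7, C3, S8, C2, C10 and C6 make seven members, with double bonds drawn at C7-C1 and C6-C10. C7, C10 and C6 each bear one hydrogen. Where is the substituent? C1 bears a benzene ring with a nitro group para to C1, and C1 has no hydrogen. Count along the ring from C1: C3 lies two bonds away by way of C7, and C2 lies three bonds away by way of C6 and C10.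

Which bonds change? C3-S8 and C2-S8 break, and S8 leaves with its two oxygens as sulfur dioxide. C3-C7 rises to a double bond, and C10-C2 rises to a double bond, each with a methylene end. C1-C6 rises to a double bond. C7-C1 drops to a single bond, and C6-C10 drops to a single bond.

The level is B3LYP-D3(BJ)/def2-SVP throughout, and the kind of energy is electronic; the zero of every barrier is the reactant at its lowest located minimum; the geometries are those optimised in the gas phase, and a solvent model enters by single-point energies on them. This step's barrier is 20.2 kcal/mol in the gas phase and 21.0 kcal/mol in a conductor-like polarizable continuum model of toluene; that makes a shift of +0.8 kcal/mol. Taking the 137 counted steps of the class together, the same change of medium shifts the barrier by +0.6 kcal/mol in the median, and by +0.1 kcal/mol to +0.8 kcal/mol in eight of ten; this step, itself counted, lies at the upper edge of that span. Turning to a further step of this class, the class's rule gives that step's barrier in the conductor-like model of toluene as the one in the gas phase plus 0.6 kcal/mol, in most cases within 0.5 kcal/mol, the span's greatest distance from the median; the margin speaks of the shift alone and leaves open whether the continuum model is right; with 0.5 kcal/mol of margin on 0.6 kcal/mol, eight cases of ten share the sign of the shift, while its size runs from +0.1 kcal/mol to +0.8 kcal/mol. Carried out on this step, the rule gives 20.2 kcal/mol plus 0.6 kcal/mol, that is 20.8 kcal/mol; the calculation in the conductor-like model of toluene gives 21.0 kcal/mol, and that leaves 0.2 kcal/mol, inside the margin; with nothing added the gap would be 0.8 kcal/mol.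

How often such an estimate holds was counted on some computed cases of the class; for further cases it may hold less often.

With the geometries unchanged, a better level, ωB97M-V/def2-TZVP, gives this step a gas-phase barrier of 37.3 kcal/mol.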